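The bonds to be made and broken are read off the reaction as drawn, `O=[C:8]1[C@@H:9]2[CH:3]=[CH:11][C@H:5]([O:7]1)[C:10](c1ccccn1)=[CH:1]2>>O=[C:8]=[O:7].c1ccc(-[c:10]2[cH:5][cH:11][cH:3][cH:9][cH:1]2)nc1`. As drawn, from left to right, this step is a retro-Diels-Alder loss of carbon dioxide from the bicyclic adduct of a 2-pyrone and an alkyne. Two bonds break, C9-C8 and C5-O7, and no new bond joins atoms that stand apart in the adduct. The reactant, `O=[C:8]1[O:7][C@H:5]2[CH:11]=[CH:3][C@@H:9]1[CH:1]=[C:10]2c1ccccn1`, is a bicycle with C9 and C5 as its bridgeheads, each carrying one hydrogen. Three bridges of two atoms connect them. In the lactone bridge, C8 carries the carbonyl oxygen and is bonded to C9, while O7 is bonded to C5. In the second bridge, C3 on C9 and C11 on C5 are joined by a double bond, and each carries one hydrogen. In the third, C1 on C9 and C10 on C5 are also joined by a double bond; C1 carries one hydrogen, and C10 carries the pyridine ring, attached through the carbon next to the ring nitrogen. Two molecules stand on the product side. The first is carbon dioxide, `O=[C:8]=[O:7]`, made up of C8, O7 and the carbonyl oxygen of the adduct, and in it O7-C8 rises to a double bond. The second, `[cH:3]1[cH:11][cH:5][c:10](-c2ccccn2)[cH:1][cH:9]1`, is a phenyl-substituted pyridine with the pyridine ring on C10. C9-C3, C9-C1, C11-C5 and C5-C10, single in the adduct, gain double-bond character in its benzene ring. C3-C11 and C1-C10, drawn double in the adduct, are bonds of that ring as well.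

The comparison is of electronic energies in the gas phase; only the level of the energy changes: the geometries are those of B3LYP-D3(BJ)/def2-SVP; by reaction energy is meant the difference between the separate, relaxed molecules of the two sides. From M06-2X/def2-TZVP to ωB97M-V/def2-TZVP this step's reaction energy goes from -44.7 kcal/mol to -42.5 kcal/mol: a shift of +2.2 kcal/mol. Among the 367 steps counted for this class, the shift has its median at +2.7 kcal/mol; +2.4 kcal/mol to +3.2 kcal/mol holds eight of ten; among those counted, this step lies under that span. For a further step of this class, its reaction energy at M06-2X/def2-TZVP plus 2.7 kcal/mol stands for the one at ωB97M-V/def2-TZVP; the margin is 0.5 kcal/mol, as far as that span reaches from the median; what the margin covers is the shift's spread among the counted steps, not the error of either level. For this step the rule yields -44.7 kcal/mol plus 2.7 kcal/mol, that is -42.0 kcal/mol; at ωB97M-V/def2-TZVP the calculation gives -42.5 kcal/mol; the difference, 0.5 kcal/mol, is inside the margin; since the margin is the span's longer side, a step beyond the end nearer the median can still lie inside it.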